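`C[N:9](C)Cc1ccc(F)cc1.[CH3:6][Br:4]`

N9 carries two methyl groups and a benzyl group, and the ring of that benzyl group bears a fluorine para to the methylene carbon. C6 is a methyl carbon, and its only neighbour other than hydrogen is Br4. The reaction as drawn is `C[N:9](C)Cc1ccc(F)cc1.[CH3:6][Br:4]>>C[N+:9](C)(Cc1ccc(F)cc1)[CH3:6].[Br-:4]`. As drawn, from left to right, this step is a Menshutkin reaction (an amine with an alkyl halide). N9-C6 forms and C6-Br4 breaks, so N9 ends with four carbon neighbours and a formal positive charge, and Br4 ends as bromide.

The forecaster pictured N9 attacking C6 along the axis of C6-Br4 in one concerted stage. The forecaster reasoned that the long and polarizable C6-Br4 would stretch before the stiffer N9-C6 formed. The forecaster judged the overall energy change to be small, and it concluded that the transition state should sit at the centre of the path. The forecaster thought the two methyl groups would keep N9 a good nucleophile. The forecaster judged the para fluorine to matter only marginally. The forecaster judged C6 an accessible carbon and bromide a decent leaving group. The forecaster inferred the height of the barrier from typical values for amines of this kind with methyl bromide.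

Unless something else is named, an energy here is an electronic energy at B3LYP-D3(BJ)/ma-def2-SVP (with p functions on hydrogen) in a conductor-like polarizable continuum model of acetonitrile, and a barrier is counted from the complex of the two partners; the geometries were optimised in that medium too. Bond orders are Wiberg bond orders in the IAO basis and charges are IAO charges. The atoms to watch along the path are N9, C6 and Br4. 1% into the stretch of the path in which the bonds change, the electronic energy at B3LYP-D3(BJ)/ma-def2-SVP (with p functions on hydrogen) in a conductor-like polarizable continuum model of acetonitrile stands at 1.9 kcal/mol above the complex of the two partners; N9-C6 is 2.58 Å long (bond order 0.06), C6-Br4 is 2.03 Å long (0.91).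

Where does the transition state lie? The transition state lies at 35% of the stretch of the path in which the bonds change. The blind forecast that the transition state would be central does not hold: judged by how far the bond changes have come at the transition state, 33% on average (under 40% early, over 60% late), the transition state is early; the per cent of the stretch says where it lies on the way, which is another measure.

The height of that transition state comes next. The climb comes out as a barrier of 10.6 kcal/mol in electronic energy above the complex of the two partners at ωB97M-V/def2-TZVP//B3LYP-D3(BJ)/ma-def2-SVP (with p functions on hydrogen) in a conductor-like polarizable continuum model of acetonitrile. The energies along the path give a barrier of 6.2 kcal/mol in electronic energy above the complex of the two partners at B3LYP-D3(BJ)/ma-def2-SVP (with p functions on hydrogen) in a conductor-like polarizable continuum model of acetonitrile. The blind forecast of 17.0 kcal/mol for the barrier in electronic energy above the complex of the two partners at B3LYP-D3(BJ)/ma-def2-SVP (with p functions on hydrogen) in a conductor-like polarizable continuum model of acetonitrile came out 10.8 kcal/mol too high.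

Do C6-Br4 and N9-C6 change together or one after the other? C6-Br4 is half changed at 45% of the stretch of the path in which the bonds change; N9-C6 is half changed at 52% of that stretch. The blind forecast that C6-Br4 would change before N9-C6 along the path has the numbers leaning in its favour: they put C6-Br4 ahead, though not by enough on every measure for a firm call. As to the shape of the path, the forecast that the path would run in one stage holds: along the path the bonds change in one stage.

The next bonds to look at are N9-C6 and C6-Br4. 52% into the stretch of the path in which the bonds change, the electronic energy at B3LYP-D3(BJ)/ma-def2-SVP (with p functions on hydrogen) in a conductor-like polarizable continuum model of acetonitrile stands at 3.7 kcal/mol above the complex of the two partners; N9-C6 is 2.07 Å long (bond order 0.47), C6-Br4 is 2.47 Å long (0.40). The point at 52% of that stretch is not the path's end: its energy stands 33.3 kcal/mol above the minimum at the product end of the path. The calculation finds a reaction energy in electronic energy between the minima at the two ends of the path at B3LYP-D3(BJ)/ma-def2-SVP (with p functions on hydrogen) in a conductor-like polarizable continuum model of acetonitrile that comes to -29.6 kcal/mol. At this level and between these minima, the step is more downhill than the forecaster's guess of a small overall energy change.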